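On one side of this step stands `Br[C:1]#[N+:5][O-:9]`, a nitrile oxide: C1 carries a bromine atom and is triply bonded to N5, and N5, with a formal positive charge, carries O9, with a formal negative charge. On the other side stands `O=C1C=C(Cl)C(=O)[CH:7]=[CH:8]1`, a quinone: a ring of six carbons with two carbonyl groups across the ring from each other and two ring double bonds between them. One of those double bonds has a chlorine atom on one of its carbons. The other, C8-C7, has a hydrogen on each carbon and no other substituent. Each of C7 and C8 is bonded to a carbonyl carbon, and the two ends of this double bond differ one atom further out: the carbonyl carbon on C7 is also bonded to the chlorine-bearing carbon, and the carbonyl carbon on C8 is also bonded to the ring carbon that carries hydrogen. The ends of the nitrile oxide are C1 and O9, so two pairings with C7 and C8 are open as drawn.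

The product shows the pairing at issue in this case: `O=C1C=C(Cl)C(=O)[C@@H:7]2[O:9][N:5]=[C:1](Br)[C@H:8]12`. In it C1 is bonded to C8 and O9 to C7. A ring of five atoms, O9, N5, C1, C8 and C7, is fused to the six-membered ring at C7 and C8. Bromine remains on C1, N5 and O9 carry no formal charge, and the chlorine-bearing double bond and both carbonyl groups stand as they did in the quinone. At the saddle point of this step, the reacting atoms form a ring of five atoms. How high is that saddle point?

Energies are electronic, at B3LYP-D3(BJ)/def2-SVP; the barrier is counted from the complex of the two partners; each number in a solvent rests on single points at the gas-phase geometries and is set against the gas phase; 0.5 kcal/mol or less counts as about the same. The calculation gives this cycloaddition a barrier of 10.3 kcal/mol in the gas phase. For acetonitrile, the conductor-like model raises the barrier by 0.5 kcal/mol; SMD raises it by 0.2 kcal/mol: both count as about the same as in the gas phase. For toluene, the conductor-like model raises the barrier by 0.3 kcal/mol; SMD raises it by 0.4 kcal/mol: both count as about the same as in the gas phase. Acetonitrile and toluene leave the barrier about where the other does, 0.2 kcal/mol apart, both in the conductor-like model. By charge is meant the IAO charge. The labelled atoms are C1, N5 and O9 of the nitrile oxide and the ring carbons C7 and C8 of the quinone: C1-C8 and O9-C7 form, C8-C7 drops to a single bond, C1-N5 is drawn triple in the reactant and double in the product, and O9-N5 is drawn single on both sides. At the transition state the labelled atoms bear 0.22 e less charge, signs aside, than at the reactant end of the path. In every 100 steps computed alike whose labelled atoms bear over 0.10 e less charge, signs aside, at the transition state, acetonitrile in the conductor-like model lowers the barrier in 30, raises it in 35 and leaves it about the same in 35: this step belongs to the 35 with about the same barrier; in SMD acetonitrile leaves this step's barrier about the same.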